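The question is how high the barrier of the step `c1/c(=N\[H])c2cc(ccc2n(C)c1C)Nc1nc(SC)nc(n1)N[c:4]1cc2/c(cc(C)n(c2[cH:1][cH:6]1)C)=N/[H].F[C:3](F)F>>Cn1c(c/c(=N\[H])c2cc(Nc3nc(SC)nc(N[C:4]4[C@H:6]([CH:1]c5c(C=4)/c(cc(C)n5C)=N/[H])[C:3](F)(F)F)n3)ccc12)C` stands and how long C6-C3 is at its transition state.

The forecaster pictured a trifluoromethyl radical meeting an electron-rich fused aromatic system at a ring carbon, with C6 turning from flat to tetrahedral. The forecaster reasoned that the unpaired electron would move into the ring and spread over C1 and the fused system. It thought that no sigma bond would break and that the only cost would be a partial loss of aromatic character in the carbocyclic ring. The radical should be strongly electrophilic and highly reactive, with a singly occupied orbital lying low on account of the three fluorine atoms. The forecaster argued that the nitrogen on C4 would donate its lone pair into the ring and raise the electron density at C6. The ring nitrogen of the fused unit should enrich the ring further. Polar charge transfer from the substrate to the radical should therefore stabilise the transition state. Dispersion and electrostatic attraction between the substrate and the radical were expected to pull the transition state down as well. The disruption of the ring should stand against them, and the forecaster concluded that the electronic barrier would be positive. The transition state was expected to be early, with the forming C6-C3 bond long.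

As drawn, the step is an addition of a small carbon radical to a carbon of a six-membered aromatic ring. In the product C6 bears a hydrogen and the trifluoromethyl group, and C6-C1 and C4-C6 are both drawn as single bonds.

For the new bond, the calculation shows C6-C3 at 2.23 Å at the saddle. The forecast of 2.38 Å for C6-C3 lay 0.15 Å too long. Set beside it stands C6-C3 at 1.54 Å at the end of the path. The ring bonds at C6 are next, with C6-C1 at 1.38 Å at the path's start, C6-C1 at 1.40 Å in the transition structure and C6-C1 at 1.50 Å at the path's product end. The neighbouring ring bond shows C4-C6 measuring 1.40 Å at the path's reactant end, C4-C6 at 1.42 Å at the transition state and C4-C6 at 1.51 Å at the product end.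

For the energies, gas-phase electronic energy is meant, counted from the isolated molecules. Both geometries and energies are those of OrbMol v2, a neural network potential. The step as drawn has a -26.8 kcal/mol reaction energy, between the isolated, relaxed molecules of the two sides. It carries a barrier of 2.0 kcal/mol. The blind forecast of 2.0 kcal/mol for the barrier came out right to the printed digit. The barrier belongs to a single initial conformer. The potential stands in for ωB97M-V with def2-TZVPD. To match DFT on like steps, the energy of the separated reactants was raised by four tenths of a kcal/mol.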